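Two bonds have to be made in `CC(=O)[CH:9]=[N+:5]=[N-:6].CC[C:2]#[C:3]C>>CC[C:2]1=[C:3](C)[C@H:9](C(C)=O)[N:5]=[N:6]1`: C9-C3 and N6-C2. No bond has to be broken outright, but C9-N5 drops to a single bond, and C3-C2, triple on the left, is double on the right.

On the left, C9 is the carbon of the diazo group and carries a hydrogen and an acetyl group. N5 is the central nitrogen, with a formal positive charge, and N6 is the terminal nitrogen, with a formal negative charge. In `C[C:3]#[C:2]CC`, C2 bears an ethyl group and C3 a methyl group.

On the right both formal charges are gone. The ring drawn there holds five atoms: C9, N5, N6, C2 and C3. C9 keeps its hydrogen and its acetyl group and is now bonded to C3, while the ethyl-bearing C2 is bonded to N6.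

The step drawn here, read from left to right, is a 1,3-dipolar cycloaddition of a diazo compound to an alkyne.

Three things are open: the place of the transition state on the path, its height, and how far the forming bonds have come there. Two conventions come in here: energies are given in electronic energy at B3LYP-D3(BJ)/def2-SVP in the gas phase and a barrier is counted from the complex of the two partners, unless something else is named; the bond orders are of Wiberg's kind, in the IAO basis. The path runs in one stage.

The atoms to watch on the way up are the pairs C9 with C3 and N6 with C2. Once 24% of the stretch of the path in which the bonds change lies behind, the electronic energy at B3LYP-D3(BJ)/def2-SVP in the gas phase has come to 21.7 kcal/mol above the complex of the two partners; C9-C3 measures 2.41 Å (bond order 0.18), N6-C2 measures 2.30 Å (0.20).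

Where does the transition state lie? 34% of the stretch of the path in which the bonds change lies before the transition state.

How high does it stand? The calculation gives a 23.0 kcal/mol barrier at B3LYP-D3(BJ)/def2-SVP in the gas phase, in electronic energy, above the complex of the two partners, and next to it stands a 25.5 kcal/mol barrier at ωB97M-V/def2-TZVP//B3LYP-D3(BJ)/def2-SVP in the gas phase, in electronic energy, above the complex of the two partners.

Is this transition state early or late, going by the forming bonds? At the transition state the two forming bonds stand, on average, at 28% of their change in bond order; under 40% counts as early and over 60% as late, so it is early; the per cent of the stretch measures something else, the place on the way.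

In the optimised transition state the reacting atoms form a ring of five atoms. The arrangement is s-trans: the oxygen of the non-reacting carbonyl group on C9 lies on the side of its bond to C9 away from the double bond C9-N5.

Past the transition state, the atoms to read are again C9 with C3 and N6 with C2. Once 48% of the stretch of the path in which the bonds change lies behind, the electronic energy at B3LYP-D3(BJ)/def2-SVP in the gas phase has come to 19.7 kcal/mol above the complex of the two partners; C9-C3 measures 2.12 Å (bond order 0.48), N6-C2 measures 2.05 Å (0.49). The point at 48% of that stretch is not the path's end: its energy stands 57.4 kcal/mol above the minimum at the product end of the path. The step as drawn has a -37.7 kcal/mol reaction energy at B3LYP-D3(BJ)/def2-SVP in the gas phase, in electronic energy, between the minima at the two ends of the path.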